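Student: For `COC(=O)O[C:7]1=[CH:8][CH:2]=[CH:9][C@@H:4]1[SiH:5](C)C>>COC(=O)O[C@@:7]1([SiH:5](C)C)[CH:8]=[CH:2][CH:9]=[CH:4]1`, how high is the barrier, and how far does that number differ from one level of theory to the next?

Tutor: Start with the bonds at silicon: Si5-C7 forms and Si5-C4 breaks. C4 and C7 are neighbours in a five-membered ring of carbon atoms, so the silicon group, with its two methyl groups and its hydrogen, passes to the adjacent ring carbon, the one that carries the carbonate oxygen. The double bonds of the ring change places in the same step: C4-C9 and C8-C2 each rise to a double bond, while C7-C8 and C2-C9 each drop to a single bond. The step drawn here, read from left to right, is a [1,5]-sigmatropic shift of a silyl group around a cyclopentadiene ring.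

The saddle point and the minima on both sides were optimised at B3LYP-D3(BJ)/def2-SVP, and each further level here is a single point on those geometries. Two questions are open. How high is the barrier, and what energy separates the two sides? And what does each further level give for these two numbers? Energies are given in electronic energy at B3LYP-D3(BJ)/def2-SVP in the gas phase, unless something else is named, and a barrier is counted from the reactant at its lowest located minimum. The step has a barrier in electronic energy above the reactant at its lowest located minimum at B3LYP-D3(BJ)/def2-SVP in the gas phase that comes to 17.6 kcal/mol. For the two sides, the calculation finds an 8.5 kcal/mol reaction energy in electronic energy between the separate, relaxed molecules of the two sides at B3LYP-D3(BJ)/def2-SVP in the gas phase.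

Now go through the single points, one functional after another, beginning with the two that share one basis set. The first of them has a barrier in electronic energy above the reactant at its lowest located minimum at B3LYP/6-31G(d)//B3LYP-D3(BJ)/def2-SVP in the gas phase that comes to 19.3 kcal/mol. Beside this barrier stands an 8.9 kcal/mol reaction energy in electronic energy between the separate, relaxed molecules of the two sides at B3LYP/6-31G(d)//B3LYP-D3(BJ)/def2-SVP in the gas phase. In electronic energy in the gas phase, the change from B3LYP-D3(BJ)/def2-SVP to B3LYP/6-31G(d)//B3LYP-D3(BJ)/def2-SVP raises the barrier, counted from the reactant at its lowest located minimum, by 1.7 kcal/mol.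

The second functional in that basis set has a barrier in electronic energy above the reactant at its lowest located minimum at M06-2X/6-31G(d)//B3LYP-D3(BJ)/def2-SVP in the gas phase that comes to 15.0 kcal/mol. Beside this barrier stands a 7.6 kcal/mol reaction energy in electronic energy between the separate, relaxed molecules of the two sides at M06-2X/6-31G(d)//B3LYP-D3(BJ)/def2-SVP in the gas phase. In electronic energy in the gas phase, the change from B3LYP-D3(BJ)/def2-SVP to M06-2X/6-31G(d)//B3LYP-D3(BJ)/def2-SVP lowers the barrier, counted from the reactant at its lowest located minimum, by 2.6 kcal/mol.

Next comes one functional in two basis sets. The first of the pair has a barrier in electronic energy above the reactant at its lowest located minimum at ωB97X-D/6-311+G(d,p)//B3LYP-D3(BJ)/def2-SVP in the gas phase that comes to 18.8 kcal/mol. Its companion number is an 8.5 kcal/mol reaction energy in electronic energy between the separate, relaxed molecules of the two sides at ωB97X-D/6-311+G(d,p)//B3LYP-D3(BJ)/def2-SVP in the gas phase. In electronic energy in the gas phase, the change from B3LYP-D3(BJ)/def2-SVP to ωB97X-D/6-311+G(d,p)//B3LYP-D3(BJ)/def2-SVP raises the barrier, counted from the reactant at its lowest located minimum, by 1.2 kcal/mol.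

The second of the pair has a barrier in electronic energy above the reactant at its lowest located minimum at ωB97X-D/def2-TZVP//B3LYP-D3(BJ)/def2-SVP in the gas phase that comes to 18.2 kcal/mol. Its companion number is a 9.0 kcal/mol reaction energy in electronic energy between the separate, relaxed molecules of the two sides at ωB97X-D/def2-TZVP//B3LYP-D3(BJ)/def2-SVP in the gas phase. In electronic energy in the gas phase, the change from B3LYP-D3(BJ)/def2-SVP to ωB97X-D/def2-TZVP//B3LYP-D3(BJ)/def2-SVP moves the barrier, counted from the reactant at its lowest located minimum, by 0.6 kcal/mol, which counts as about the same.

The final single point uses another functional in the basis set just named. It has a barrier in electronic energy above the reactant at its lowest located minimum at ωB97M-V/def2-TZVP//B3LYP-D3(BJ)/def2-SVP in the gas phase that comes to 15.8 kcal/mol. Its companion number is a 7.3 kcal/mol reaction energy in electronic energy between the separate, relaxed molecules of the two sides at ωB97M-V/def2-TZVP//B3LYP-D3(BJ)/def2-SVP in the gas phase. In electronic energy in the gas phase, the change from B3LYP-D3(BJ)/def2-SVP to ωB97M-V/def2-TZVP//B3LYP-D3(BJ)/def2-SVP lowers the barrier, counted from the reactant at its lowest located minimum, by 1.8 kcal/mol.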